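Let us begin with the groups on the reacting atoms in `Clc1cccc([N:2]=[N+:5]=[N-:9])c1.C/[CH:3]=[CH:1]\[N+](=O)[O-]>>C[C@@H:3]1[N:2](c2cccc(Cl)c2)[N:5]=[N:9][C@@H:1]1[N+](=O)[O-]`. On the left, N2 carries an aryl ring with a chlorine on it, N5 stands in the middle of the azide chain, and N9 is the bare end. On the right, the alkene has a methyl group on C3 and a nitro group on C1. Two bonds form, N2-C3 and N9-C1, and C3-C1 and N2-N5 each drop to a single bond. The product is a five-membered ring of N2, N5, N9, C1 and C3, with the aryl ring still on N2, the methyl group on C3 and the nitro group on C1.

As drawn, from left to right, this step is a 1,3-dipolar cycloaddition of an azide to an alkene.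

The saddle point and the minima on both sides are optimised at B3LYP-D3(BJ)/def2-SVP, and every other level on our board is a single point on those structures. How high is the barrier to this ring? How far does the number differ from one level to another? Here the level is B3LYP-D3(BJ)/def2-SVP in the gas phase, energies are told in electronic energy and a barrier is measured from the separated molecules, save where something else is named.

The calculation gives a 12.2 kcal/mol barrier at B3LYP-D3(BJ)/def2-SVP in the gas phase, in electronic energy, above the separated molecules. Beside it we write a 15.8 kcal/mol barrier at B3LYP-D3(BJ)/def2-TZVP//B3LYP-D3(BJ)/def2-SVP in the gas phase, in electronic energy, above the separated molecules. The next line on the board is an 11.9 kcal/mol barrier at PBE0-D3(BJ)/def2-SVP//B3LYP-D3(BJ)/def2-SVP in the gas phase, in electronic energy, above the separated molecules. Beneath that goes a 14.8 kcal/mol barrier at PBE0-D3(BJ)/def2-TZVP//B3LYP-D3(BJ)/def2-SVP in the gas phase, in electronic energy, above the separated molecules. The remaining line holds a 20.1 kcal/mol barrier at M06-2X/def2-TZVP//B3LYP-D3(BJ)/def2-SVP in the gas phase, in electronic energy, above the separated molecules.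

Now we turn to the two ends of the step, the ring as drawn against the azide and the alkene apart. Our list opens with a reaction energy of -25.1 kcal/mol at B3LYP-D3(BJ)/def2-SVP in the gas phase, in electronic energy, between the separate, relaxed molecules of the two sides. Under it we put a reaction energy of -18.6 kcal/mol at B3LYP-D3(BJ)/def2-TZVP//B3LYP-D3(BJ)/def2-SVP in the gas phase, in electronic energy, between the separate, relaxed molecules of the two sides. Then we have a reaction energy of -32.7 kcal/mol at PBE0-D3(BJ)/def2-SVP//B3LYP-D3(BJ)/def2-SVP in the gas phase, in electronic energy, between the separate, relaxed molecules of the two sides. The line below carries a reaction energy of -27.9 kcal/mol at PBE0-D3(BJ)/def2-TZVP//B3LYP-D3(BJ)/def2-SVP in the gas phase, in electronic energy, between the separate, relaxed molecules of the two sides. We close this list with a reaction energy of -25.0 kcal/mol at M06-2X/def2-TZVP//B3LYP-D3(BJ)/def2-SVP in the gas phase, in electronic energy, between the separate, relaxed molecules of the two sides.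

Back to the saddle point, then, and to the distance between each level and the one where the geometry was found. What is the shift for each, taken in the order we have used so far? We start from the top of the board: going from B3LYP-D3(BJ)/def2-SVP to B3LYP-D3(BJ)/def2-TZVP//B3LYP-D3(BJ)/def2-SVP, in electronic energy in the gas phase, raises the barrier, counted from the separated molecules, by 3.6 kcal/mol. On the next line, going from B3LYP-D3(BJ)/def2-SVP to PBE0-D3(BJ)/def2-SVP//B3LYP-D3(BJ)/def2-SVP, in electronic energy in the gas phase, moves the barrier, counted from the separated molecules, by 0.3 kcal/mol: the two values count as about the same. One line down, going from B3LYP-D3(BJ)/def2-SVP to PBE0-D3(BJ)/def2-TZVP//B3LYP-D3(BJ)/def2-SVP, in electronic energy in the gas phase, raises the barrier, counted from the separated molecules, by 2.6 kcal/mol. And on the bottom line, going from B3LYP-D3(BJ)/def2-SVP to M06-2X/def2-TZVP//B3LYP-D3(BJ)/def2-SVP, in electronic energy in the gas phase, raises the barrier, counted from the separated molecules, by 7.9 kcal/mol.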